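`O=c1o[cH:2][cH:4][cH:1][cH:5]1.CC[C:6](C=O)=[CH2:8]>>CC[C@:6]1(C=O)[C@@H:2]2OC(=O)[C@@H:5]([CH:1]=[CH:4]2)[CH2:8]1`

`O=c1o[cH:2][cH:4][cH:1][cH:5]1.O=C[C:6](Cl)=[CH2:8]>>O=C[C@@:6]1(Cl)[C@@H:2]2OC(=O)[C@@H:5]([CH:1]=[CH:4]2)[CH2:8]1`

Each of the two reactions drawn here, read from left to right, is a Diels-Alder reaction of a 2-pyrone with an alkene.

One swap separates the drawings: the ethyl member has an ethyl group on C6 of the alkene, and the chloro member has a chlorine atom there. The diene is the same pyrone in both, a six-membered lactone whose ring runs from the ring oxygen through C2, C4, C1 and C5 to the carbonyl carbon. Each alkene has a methylene end, C8, and a substituted end, C6, which also carries an aldehyde group. In both reactions two bonds form, C5-C8 and C2-C6, and none breaks. C4-C2, C5-C1 and C8-C6 each drop to a single bond, and C1-C4 rises to a double bond. The changed group sits directly on C6, an atom that gains a new bond, to C2. Each product is a bridged bicyclic lactone. Its six-membered carbon ring runs through C2, C4, C1, C5, C8 and C6, and the ester link of the old pyrone spans C2 and C5. In the products, C6 holds the aldehyde group and the ethyl group or the chlorine atom.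

The barriers are given in electronic energy, all of them at B3LYP-D3(BJ)/def2-SVP; for either member a barrier is the height above the separated molecules; which barrier is the lower is said only for gaps over 1.0 kcal/mol; the geometries come from the gas phase for both media.

The ethyl member comes to a barrier of 14.0 kcal/mol in the gas phase, the chloro member to one of 12.0 kcal/mol; the chloro member's is the lower by 2.0 kcal/mol.

In a conductor-like polarizable continuum model of acetonitrile one finds a barrier of 15.1 kcal/mol for the ethyl member and of 12.3 kcal/mol for the chloro member; the chloro member's is the lower by 2.8 kcal/mol.

Set against the gas phase, the conductor-like model of acetonitrile moves the ethyl member's barrier by +1.1 kcal/mol and the chloro member's by +0.3 kcal/mol; the gap, the chloro member's barrier less the ethyl member's, goes from -2.0 kcal/mol to -2.8 kcal/mol: a move of 0.8 kcal/mol.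

Over 183 counted pairs, made of 132 reactions of this class, barriers move by 0.6 kcal/mol in the median, gaps by 0.6 kcal/mol, each taken without its sign; in eight of ten pairs the gap moves by 1.2 kcal/mol at most; where the gap is called in the gas phase, in 132 pairs, the order holds in the conductor-like model of acetonitrile in 114, turns in none and is too close to call in 18; this pair is one of those counted.

For a further pair of this class, the gap in the gas phase carries over to the conductor-like model of acetonitrile as it is, within 1.2 kcal/mol in eight cases of ten; a single barrier moves no further here than a gap: 0.6 kcal/mol in the median against 0.6 kcal/mol; how true the continuum model is lies outside these numbers.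

Worked on this pair: a move of 0.8 kcal/mol, within the allowance of 1.2 kcal/mol; and the order stands: the lower barrier is the chloro member's in the gas phase and in the conductor-like model of acetonitrile.

How often such an estimate holds was counted on some computed cases of the class; for further cases it may hold less often.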